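I read the drawing before anything else: `C[C:6](C)=[C:2]=O.CC(C(C)C)=[C:8]=[O:4]>>C/C(C(C)C)=[C:8]1/[C:6](C)(C)[C:2](=O)[O:4]1`. C6 carries two methyl groups. C2 stands next to it and carries the unlabelled oxygen of that ketene, `C[C:6](C)=[C:2]=O`. So C6 and C2 are joined by a double bond, and C2 is doubly bonded to its oxygen. In the other ketene, `CC(=[C:8]=[O:4])C(C)C`, C8 is doubly bonded to O4. Next to C8 stands a carbon that bears one methyl group and one isopropyl group, and C8 is doubly bonded to that carbon as well. Each starting molecule therefore has a carbon with two double bonds: C2 in one, C8 in the other.

On the right I find `C/C(=[C:8]1\[O:4][C:2](=O)[C:6]1(C)C)C(C)C`. It holds a four-membered ring. I walk round it by the labels: C8 is joined to C6, C6 to C2, C2 to O4, and O4 back to C8. C6 keeps both methyl groups. C2 keeps its unlabelled oxygen outside the ring. C8 keeps its double bond to the carbon with the methyl and isopropyl groups, and that double bond also stands outside the ring.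

Now I commit to the list of changes. C6-C8 forms. C2-O4 forms. C6-C2 drops to a single bond. C8-O4 drops to a single bond. Two of the reacting atoms come from each molecule.

As drawn, from left to right, this step is a [2+2] cycloaddition of two ketenes to a 4-alkylidene beta-lactone (the diketene type).

What might happen along the way? I turn to what a forecaster made of these structures. The forecaster reasoned that C8 would be strongly electrophilic because of its oxygen. The forecaster reasoned that the two alkyl groups would make C6 electron rich. The forecaster expected C6 to attack C8 as the opening event. The forecaster pictured charged ends at C2 and O4 that would then collapse to close C2-O4. C6-C8 should therefore change ahead of C2-O4. The forecaster argued that the path would run in two stages past its single saddle point. The forecaster judged that the transition state would be central. The forecaster reasoned that the methyl groups on C6 and the groups beside C8 would raise the barrier. The forecaster guessed a value for that barrier.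

Now the path itself, from the reactant end. Two conventions come before any figure. Barriers are counted from the complex of the two partners; unless something else is named they are given in electronic energy, in the gas phase, at B3LYP-D3(BJ)/def2-SVP. Charges are IAO charges and bond orders are Wiberg bond orders in the IAO basis.

Which distances do C6-C8 and C2-O4 have near the start of the stretch? At 1% of the stretch of the path in which the bonds change the electronic energy at B3LYP-D3(BJ)/def2-SVP in the gas phase is 15.7 kcal/mol above the complex of the two partners, with C6-C8 at 2.51 Å (bond order 0.08), C2-O4 at 2.59 Å (0.02).

I go on to the top of the climb. Where on the path does the saddle point stand? The transition state comes at 37% of the stretch of the path in which the bonds change. And how high is it? The calculation gives a barrier of 28.2 kcal/mol in electronic energy above the complex of the two partners at B3LYP-D3(BJ)/def2-SVP in the gas phase for that saddle point. Beside it I set a barrier of 27.2 kcal/mol in electronic energy above the complex of the two partners at ωB97M-V/def2-TZVP//B3LYP-D3(BJ)/def2-SVP in the gas phase. For the height of the saddle, the blind forecast of 25.0 kcal/mol for the barrier in electronic energy above the complex of the two partners at B3LYP-D3(BJ)/def2-SVP in the gas phase lies 3.2 kcal/mol under the calculated value. The place of the saddle comes next: the blind forecast that the transition state would be central does not hold: judged by how far the bond changes have come, the transition state is early.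

Next I take the two forming bonds separately. Do they change at one moment, or one after the other? C6-C8 is half changed at 37% of the stretch of the path in which the bonds change. Now the other forming bond. C2-O4 is half changed at 63% of that stretch. The blind forecast that C6-C8 would change before C2-O4 along the path holds: along the path C2-O4 lags behind C6-C8.

What of the path as a whole? The forecast that the path would run in two stages does not hold: the path runs in one stage.

I make one more stop past the saddle. I look again at the two forming bonds of the ring. At 76% of the stretch of the path in which the bonds change the electronic energy at B3LYP-D3(BJ)/def2-SVP in the gas phase is 4.1 kcal/mol above the complex of the two partners, with C6-C8 at 1.56 Å (bond order 0.90), C2-O4 at 1.64 Å (0.71). The point at 76% of that stretch is not the path's end: its energy stands 33.2 kcal/mol above the minimum at the product end of the path. The step as a whole comes with a -29.1 kcal/mol reaction energy in electronic energy between the minima at the two ends of the path at B3LYP-D3(BJ)/def2-SVP in the gas phase.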